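How high is the barrier to stitching the cyclohexyl azide onto the alkyne of this substrate, and which of the new bonds is the stretched one at the saddle point?

The reaction as drawn is `[C@@H]1(O)[C@@H](C[C@@](C(O)=O)(C[C@H]1OC(=O)/C=C/c1ccc(O)cc1)OC[C:5]#[CH:2])O.[N:3](=[N+:1]=[N-:8])C1CCCCC1>>C(O[C@@H]1C[C@@](C(O)=O)(OC[c:5]2[n:3]([n:1][n:8][cH:2]2)C2CCCCC2)C[C@@H](O)[C@H]1O)(/C=C/c1ccc(O)cc1)=O`.

In kind, the step is a cycloaddition of an azide to a terminal alkyne that gives the 1,5-triazole.

Which atoms have to meet? The azide offers its two outer nitrogens, N3 and N8, and the alkyne offers its two carbons, C2 and C5. The new bonds are C2-N8 and C5-N3, and no bond breaks in the drawing. In the reactants C2-C5 is drawn as a triple bond, and N3-N1 and N1-N8 as double bonds. In the product C2, C5, N1, N3 and N8 make up one ring.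

What sits on those atoms? C2 carries only its hydrogen. C5 carries a methylene group, and an ether oxygen links that methylene to a carbon of the substrate's cyclohexane ring, the same carbon that bears the carboxylic acid. The ester group and two hydroxyl groups stand on other carbons of that ring. N3 carries the cyclohexyl ring, N8 carries no substituent and the formal negative charge, and N1 stands between them with the formal positive charge. In the product the substituted atoms C5 and N3 are bonded to each other, and so are C2 and N8. The neural network potential OrbMol v2 provided both energies and geometries. The potential imitates ωB97M-V with def2-TZVPD. Energies and geometries both include a correction from a small network trained on related steps at the potential's target DFT level.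

How far apart are the atoms of each new bond at the saddle point, and are the two distances equal? C5-N3 at the saddle point, 2.17 Å, is longer than C2-N8, 2.08 Å. The triazole ring has C2-N8 at 1.35 Å at the product end of the path and C5-N3 at 1.36 Å at the end of the path.

How much bond does each pair of atoms show at the transition state? GFN2-xTB yielded the Wiberg bond orders and the charges. The forming bonds show C2-N8 with a bond order of 0.31 at the saddle point and C5-N3 with a bond order of 0.24.

And what of the bonds drawn as multiple bonds in the reactants? The alkyne unit has C2-C5 with a bond order of 2.57 in the transition state. The azide chain has N3-N1 with a bond order of 1.48 and N1-N8 with a bond order of 2.04.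

Does charge pass between the two partners, and in which direction? The substrate has given up electron density at the saddle point, and the cyclohexyl azide has taken up electron density at the saddle point.

What does the whole change cost in energy?

Barriers are counted from the complex of the two partners, in gas-phase electronic energy.

The climb comes out as a barrier of 25.1 kcal/mol. A single conformer and arrangement of the partners was followed, and a lower one is not ruled out.

And what of the far side of the barrier? The drawn step comes with a reaction energy of -68.8 kcal/mol, from the first minimum to the last.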